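The forecaster started from these structures, and so do I: `CC(=O)[C:1]1=[CH:7][C@H:5](c2ccccc2)[N:4]=[N:3][CH2:9]1>>CC(=O)[C:1](/[CH:7]=[CH:5]/c1ccccc1)=[CH2:9].[N:4]#[N:3]`.

As drawn, from left to right, this step is a retro-Diels-Alder loss of dinitrogen from a 3,6-dihydropyridazine to a diene.

I read the drawing before any number. The ring has six atoms: C1, C7, C5, N4, N3 and C9. C5 carries the phenyl group. C1 carries the acetyl group. C9 is a methylene, bonded to C1 and N3. Two bonds break: C5-N4 and C9-N3. C7-C1 drops to a single bond. C5-C7 and C1-C9 rise to double bonds. N3-N4 ends as the triple bond of dinitrogen. That is all I can read off the drawing.

Now the forecaster's thinking. The forecaster thought of dinitrogen straight away. It reasoned that losing so stable a fragment would release a great deal of energy. It also expected the new diene to gain conjugation with the phenyl group and the acetyl group. From that driving force it concluded that the transition state should lie early. It expected both breaking bonds to stay closer to their reactant lengths than to full cleavage. It reasoned that the barrier would be moderate. The two breaking bonds should also differ. The forecaster argued that the phenyl ring would spread out the character developing on C5. It therefore expected C5-N4 to be the longer bond at the transition state. To the forecaster, C9 was a plain methylene with no such help. C9-N3 should be stretched less.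

I turn to the calculation now. Energies are given in electronic energy at ωB97M-V/def2-TZVP//B3LYP-D3(BJ)/def2-SVP in the gas phase, unless something else is named, and a barrier is counted from the reactant at its lowest located minimum.

I take the whole step before its saddle point. The step comes with a -37.7 kcal/mol reaction energy in electronic energy between the separate, relaxed molecules of the two sides at ωB97M-V/def2-TZVP//B3LYP-D3(BJ)/def2-SVP in the gas phase.

Next, the saddle point itself. It has a single imaginary frequency of 389i cm-1, and the path has a single stage.

How high is the climb? The calculation gives a barrier of 8.1 kcal/mol in electronic energy above the reactant at its lowest located minimum at ωB97M-V/def2-TZVP//B3LYP-D3(BJ)/def2-SVP in the gas phase. The blind forecast of 30.0 kcal/mol for the barrier in electronic energy above the reactant at its lowest located minimum at ωB97M-V/def2-TZVP//B3LYP-D3(BJ)/def2-SVP in the gas phase came out 21.9 kcal/mol too high.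

I go to the bond at the phenyl carbon. The optimised structure has a C5-N4 distance of 1.54 Å at the reactant end of the path. Then comes a C5-N4 distance of 1.92 Å at the transition state. The forecast of 2.20 Å for C5-N4 came out 0.28 Å too long.

Now the methylene end. Here I read a C9-N3 distance of 1.51 Å at the reactant end of the path. Next stands a C9-N3 distance of 1.64 Å at the transition state. The forecast of 1.92 Å for C9-N3 came out 0.28 Å too long.

I set the two side by side. C9-N3 at the transition state, 1.64 Å, is shorter than C5-N4, 1.92 Å.

Lengths are one measure. I want a second one. Charges are IAO charges and bond orders are Wiberg bond orders in the IAO basis, at B3LYP-D3(BJ)/def2-SVP.

I read the breaking bonds this way. The saddle point has C5-N4 with a bond order of 0.53 at the transition state, beside C9-N3 with a bond order of 0.75.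

What about the carbon skeleton? There I find C5-C7 with a bond order of 1.26, C1-C9 with a bond order of 1.14 and C7-C1 with a bond order of 1.55.

The nitrogen pair remains. It shows N3-N4 with a bond order of 2.29.

Which motion carries the saddle point? Of the stretching of the two breaking bonds in the imaginary mode, C5-N4 makes up 73%.

How far have the breaking bonds come? C5-N4 has made 41% of its change in bond order at the transition state, and C9-N3 has made 20% of its change in bond order. The pair shows a synchronicity of 0.66 at the transition state. The two breaking bonds have made 31% of their change in bond order on average at the transition state.

Concerning the look of the saddle point, the blind forecast that the transition state would be early holds: this is an early transition state.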